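What becomes of this six-membered sulfur ring when it falls apart, and how high is the barrier for that step?

The groups on the reacting atoms can be read straight off the reaction as drawn, `O=[S@:4]1[CH2:5][CH:8]=[CH:6][C@@H:3](c2ccccn2)[O:1]1>>O=[S:4]=[O:1].c1ccc(/[CH:3]=[CH:6]\[CH:8]=[CH2:5])nc1`.

The step drawn here, read from left to right, is a retro-hetero-Diels-Alder loss of sulfur dioxide from a sultine to a diene.

The ring of the sultine runs S4, C5, C8, C6, C3, O1. C3 is a stereocentre bearing one hydrogen and a pyridine ring, joined through the carbon next to the pyridine nitrogen. S4 is also a stereocentre and bears an exocyclic oxygen beside its ring bonds to O1 and C5. C5 is a methylene, and the ring's double bond joins C8 and C6. Two bonds break: C5-S4 and C3-O1. O1-S4 rises to a double bond, and S4 now bears two doubly bonded oxygens as sulfur dioxide. C5-C8 and C6-C3 rise to double bonds and C8-C6 drops to a single bond, leaving an open diene with C5 as its methylene end and the pyridine ring on C3, drawn cis to C8 across C6-C3.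

Counted from the reactant at its lowest located minimum: electronic energies, gas phase, geometries from B3LYP-D3(BJ)/def2-SVP throughout. This step's numbers are for its exo transition state.

This step's barrier reads 21.9 kcal/mol at B3LYP-D3(BJ)/def2-SVP and 28.8 kcal/mol at ωB97M-V/def2-TZVP, a move by +6.9 kcal/mol.

Among the 324 steps of its class computed alike the median move is +5.6 kcal/mol; between +3.7 kcal/mol and +7.9 kcal/mol lie eight of ten: this step lies inside that span.

Take the barrier at B3LYP-D3(BJ)/def2-SVP of a next step computed alike and add the median of its class; the barrier at ωB97M-V/def2-TZVP should lie within 2.3 kcal/mol of that: the sum lay that near in eight of ten or more of the steps counted.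

This step's own barriers, 21.9 kcal/mol at B3LYP-D3(BJ)/def2-SVP and 28.8 kcal/mol at ωB97M-V/def2-TZVP, differ by 6.9 kcal/mol; the class's median added gives a sum of 27.5 kcal/mol, 1.3 kcal/mol away: within the allowance.

The 324 steps counted include this step.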